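`[CH3:9][OH:7].FC(F)[C:3](C1CCC1)=[O:8]`

The carbonyl carbon C3 carries a difluoromethyl group and a cyclobutyl group, and O8 is its carbonyl oxygen. The other molecule has the hydroxyl group O7-H7 on the methyl carbon C9. The reaction as drawn is `[CH3:9][OH:7].FC(F)[C:3](C1CCC1)=[O:8]>>[CH2:9]=[O:7].FC(F)[C@H:3](C1CCC1)[OH:8]`. As drawn, from left to right, this step is an uncatalysed transfer of two hydrogens from an alcohol to a carbonyl group. H9 moves from C9 to C3 and H7 moves from O7 to O8: H9-C3 and H7-O8 form, while H9-C9 and O7-H7 break. C9-O7 rises to a double bond and C3-O8 drops to a single bond. The products are formaldehyde and a secondary alcohol.

From the structures one would expect both hydrogens to travel through one cyclic arrangement. The forecaster reasoned that no metal or acid was present to polarize the carbonyl group. The transition state should then carry negative charge on O8 and positive charge on O7. The forecaster judged this step in the gas phase to be very demanding. The difluoromethyl group should make C3 more willing to accept the hydride and should ease the charge on O8. The cyclobutyl group was thought to have a small effect. The forecaster concluded that the barrier would lie a little below that of a plain dialkyl ketone. Formaldehyde was thought to be the least stabilized carbonyl compound, so the oxidation of the alcohol would cost more than the reduction of an ordinary ketone would gain. The forecaster reasoned that the difluoromethyl group would make this reduction more favourable. It reasoned that a contact between the hydroxyl group and a fluorine would help the product alcohol. The forecaster concluded that these effects would largely cancel the penalty and leave this step slightly endothermic.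

The level is ωB97M-V/def2-TZVP//B3LYP-D3(BJ)/def2-SVP in the gas phase and the energies are given in electronic energy, unless something else is named; a barrier is counted from the separated molecules. The climb to the saddle point comes out as a barrier in electronic energy above the separated molecules at ωB97M-V/def2-TZVP//B3LYP-D3(BJ)/def2-SVP in the gas phase that comes to 28.8 kcal/mol. The blind forecast of 44.0 kcal/mol for the barrier in electronic energy above the separated molecules at ωB97M-V/def2-TZVP//B3LYP-D3(BJ)/def2-SVP in the gas phase was 15.2 kcal/mol too high. With zero-point energy the calculation arrives at a barrier in electronic energy with zero-point energy above the separated molecules at ωB97M-V/def2-TZVP//B3LYP-D3(BJ)/def2-SVP in the gas phase that comes to 26.3 kcal/mol. Enthalpy brings a barrier in enthalpy above the separated molecules at ωB97M-V/def2-TZVP//B3LYP-D3(BJ)/def2-SVP in the gas phase that comes to 25.1 kcal/mol.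

The free energy of activation is the difference in Gibbs free energy between the transition state and its reactants at a given temperature and pressure. The harmonic treatment yields a barrier in free energy (harmonic, 1 atm) above the separated molecules at ωB97M-V/def2-TZVP//B3LYP-D3(BJ)/def2-SVP in the gas phase that comes to 38.8 kcal/mol. Treating the low modes after Grimme gives a barrier in free energy (low modes after Grimme, 1 atm) above the separated molecules at ωB97M-V/def2-TZVP//B3LYP-D3(BJ)/def2-SVP in the gas phase that comes to 38.8 kcal/mol. The other standard state brings a barrier in free energy (low modes after Grimme, 1 M) above the separated molecules at ωB97M-V/def2-TZVP//B3LYP-D3(BJ)/def2-SVP in the gas phase that comes to 36.9 kcal/mol.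

The second starting point is the complex that the two molecules form. From that minimum the calculation finds a barrier in electronic energy above the complex of the two partners at ωB97M-V/def2-TZVP//B3LYP-D3(BJ)/def2-SVP in the gas phase that comes to 34.9 kcal/mol. The same zero yields a barrier in free energy (low modes after Grimme, 1 atm) above the complex of the two partners at ωB97M-V/def2-TZVP//B3LYP-D3(BJ)/def2-SVP in the gas phase that comes to 32.8 kcal/mol. Counted from the complex of the two partners the barrier in electronic energy at B3LYP-D3(BJ)/def2-SVP in the gas phase is 10.3 kcal/mol higher than counted from the separated molecules. Keep basis-set superposition in mind: with a double-zeta basis, partners that sit close use each other's basis functions, so the complex and the saddle point both come out a few kcal/mol too low relative to the separated molecules.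

The step has a 1.4 kcal/mol reaction energy in electronic energy between the separate, relaxed molecules of the two sides at ωB97M-V/def2-TZVP//B3LYP-D3(BJ)/def2-SVP in the gas phase. The blind forecast of 2.0 kcal/mol for the reaction energy in electronic energy between the separate, relaxed molecules of the two sides at ωB97M-V/def2-TZVP//B3LYP-D3(BJ)/def2-SVP in the gas phase was 0.6 kcal/mol too high, which counts as a hit. The path has a 3.6 kcal/mol reaction energy in electronic energy between the minima at the two ends of the path at ωB97M-V/def2-TZVP//B3LYP-D3(BJ)/def2-SVP in the gas phase. The minima have a 4.7 kcal/mol reaction energy in electronic energy between the minima at the two ends of the path at B3LYP-D3(BJ)/def2-SVP in the gas phase.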